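Student: Here is the step, `COc1ccccc1[C:5]1=[CH:3][CH:8]=[CH:6][CH2:2][S:9]1>>COc1ccccc1[C:5](/[CH:3]=[CH:8]\[CH:6]=[CH2:2])=[S:9]`: how high is its barrier, and how far does that number differ from one level of theory to another?

Tutor: Begin with the bonds. S9-C2 breaks, and no new pair of atoms becomes bonded. Now walk round the ring of six atoms on the left: S9, C5, C3, C8, C6 and C2. Its two double bonds are C3-C5 and C6-C8, and on the right each of them drops to a single bond. S9-C5 rises to a double bond, C8-C3 rises to a double bond, and C2-C6 rises to a double bond. The methoxyphenyl group stands on C5 on both sides of the arrow. The right-hand side is an open chain, with sulfur on C5 as a thiocarbonyl group and C2 as a methylene end.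

As drawn, from left to right, this step is a six-electron ring opening of a 2H-thiopyran, in which the bond from sulfur to the saturated ring carbon breaks, to an open-chain thiocarbonyl compound with a cis middle double bond.

Three questions are open now. How high is the saddle point between these two structures? How much energy separates the two ends of the step? And what does each number come to at other levels?

The saddle point and the minima on both sides were optimised at B3LYP-D3(BJ)/def2-SVP, and every other level here is a single point on those structures. The level is B3LYP-D3(BJ)/def2-SVP in the gas phase and the energies are given in electronic energy, unless something else is named; a barrier is counted from the reactant at its lowest located minimum. For the climb out of the ring, the calculation gives a 26.3 kcal/mol barrier above the reactant at its lowest located minimum, in electronic energy at B3LYP-D3(BJ)/def2-SVP in the gas phase. Between the two ends of the step stands a 14.4 kcal/mol reaction energy between the reactant and the product, each at its lowest located minimum, in electronic energy at B3LYP-D3(BJ)/def2-SVP in the gas phase.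

Now take the single points one at a time, beginning with PBE0-D3(BJ)/def2-TZVP. For the climb, this single point yields a 31.6 kcal/mol barrier above the reactant at its lowest located minimum, in electronic energy at PBE0-D3(BJ)/def2-TZVP//B3LYP-D3(BJ)/def2-SVP in the gas phase. The two ends of the step are separated by a 20.1 kcal/mol reaction energy between the reactant and the product, each at its lowest located minimum, in electronic energy at PBE0-D3(BJ)/def2-TZVP//B3LYP-D3(BJ)/def2-SVP in the gas phase. Set against B3LYP-D3(BJ)/def2-SVP, PBE0-D3(BJ)/def2-TZVP//B3LYP-D3(BJ)/def2-SVP raises the barrier, counted from the reactant at its lowest located minimum, by 5.3 kcal/mol, both in electronic energy in the gas phase.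

The second single point uses ωB97X-D/def2-TZVP. Here the climb comes out as a 32.5 kcal/mol barrier above the reactant at its lowest located minimum, in electronic energy at ωB97X-D/def2-TZVP//B3LYP-D3(BJ)/def2-SVP in the gas phase. For the two ends of the step, the computed value is a 17.7 kcal/mol reaction energy between the reactant and the product, each at its lowest located minimum, in electronic energy at ωB97X-D/def2-TZVP//B3LYP-D3(BJ)/def2-SVP in the gas phase. Set against B3LYP-D3(BJ)/def2-SVP, ωB97X-D/def2-TZVP//B3LYP-D3(BJ)/def2-SVP raises the barrier, counted from the reactant at its lowest located minimum, by 6.2 kcal/mol, both in electronic energy in the gas phase.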